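How high is the barrier of this step, and which of its numbers do I quote?

Let us begin with the drawing: `COC(=O)[C:8](S(C)(=O)=O)=[N+:1]=[N-:3].CC(=O)[C:7]#[CH:6]>>COC(=O)[C@:8]1(S(C)(=O)=O)[N:1]=[N:3][CH:6]=[C:7]1C(C)=O`. C8 carries an ester group and a methylsulfonyl group, and it ends the diazo unit that runs on through N1 to N3. C7 carries an acetyl group, while C6 bears a hydrogen. As drawn, from left to right, this step is a 1,3-dipolar cycloaddition of a diazo compound to an alkyne. Two bonds form, C8-C7 and N3-C6. C8-N1 drops to a single bond, and C7-C6 goes from triple to double. The product is a ring of five atoms.

Before any numbers, here is how a forecaster reasoned from these structures alone. The forecaster reasoned that the two groups on C8 should make the diazo unit a poor nucleophile. It reasoned that the acetyl group should leave the alkyne electron-poor as well, and that the frontier-orbital match would be weak. The forecaster expected a further cost in forming C8-C7. The forecaster concluded that these costs should raise the barrier. For the reaction energy, the forecaster reasoned that trading the triple bond and the diazo pi system for two new sigma bonds should be strongly downhill. It expected the conjugated acetyl group to help and the lost conjugation at C8 to cost something.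

Now to the calculation. What follows is electronic energy at ωB97M-V/def2-TZVP on geometries from B3LYP-D3(BJ)/def2-SVP in the gas phase wherever nothing else is named, with each barrier counted from the separated molecules. The reference figure for this step is a barrier of 15.9 kcal/mol in electronic energy above the separated molecules at ωB97M-V/def2-TZVP//B3LYP-D3(BJ)/def2-SVP in the gas phase. As to the height of the saddle point, the blind forecast of 21.0 kcal/mol for the barrier in electronic energy above the separated molecules at ωB97M-V/def2-TZVP//B3LYP-D3(BJ)/def2-SVP in the gas phase lies 5.1 kcal/mol over the calculated value.

You can now walk through the kinds of energy. Zero-point energy comes first, with a barrier of 16.7 kcal/mol in electronic energy with zero-point energy above the separated molecules at ωB97M-V/def2-TZVP//B3LYP-D3(BJ)/def2-SVP in the gas phase. Enthalpy comes next, with a barrier of 16.2 kcal/mol in enthalpy above the separated molecules at ωB97M-V/def2-TZVP//B3LYP-D3(BJ)/def2-SVP in the gas phase. Free energy opens with a barrier of 30.4 kcal/mol in free energy (harmonic, 1 atm) above the separated molecules at ωB97M-V/def2-TZVP//B3LYP-D3(BJ)/def2-SVP in the gas phase. The treatment of low modes then gives a barrier of 31.0 kcal/mol in free energy (low modes after Grimme, 1 atm) above the separated molecules at ωB97M-V/def2-TZVP//B3LYP-D3(BJ)/def2-SVP in the gas phase. The standard state for dissolved molecules is a fixed concentration at which each species is counted, in place of a fixed gas pressure. On that footing the two treatments stand at a barrier of 28.5 kcal/mol in free energy (harmonic, 1 M) above the separated molecules at ωB97M-V/def2-TZVP//B3LYP-D3(BJ)/def2-SVP in the gas phase and a barrier of 29.1 kcal/mol in free energy (low modes after Grimme, 1 M) above the separated molecules at ωB97M-V/def2-TZVP//B3LYP-D3(BJ)/def2-SVP in the gas phase.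

So far every count began at the separated molecules. The two partners can also form a complex, and that gives a second zero. From there the climb is a barrier of 25.3 kcal/mol in electronic energy above the complex of the two partners at ωB97M-V/def2-TZVP//B3LYP-D3(BJ)/def2-SVP in the gas phase. The same zero offers a barrier of 26.5 kcal/mol in free energy (low modes after Grimme, 1 atm) above the complex of the two partners at ωB97M-V/def2-TZVP//B3LYP-D3(BJ)/def2-SVP in the gas phase.

Where does the step lead? The path has a reaction energy in electronic energy between the minima at the two ends of the path at ωB97M-V/def2-TZVP//B3LYP-D3(BJ)/def2-SVP in the gas phase that comes to -39.1 kcal/mol. It also has a reaction energy in electronic energy between the minima at the two ends of the path at B3LYP-D3(BJ)/def2-SVP in the gas phase that comes to -38.7 kcal/mol. The step has a reaction energy in electronic energy between the separate, relaxed molecules of the two sides at ωB97M-V/def2-TZVP//B3LYP-D3(BJ)/def2-SVP in the gas phase that comes to -49.2 kcal/mol. The blind forecast of -42.0 kcal/mol for the reaction energy in electronic energy between the separate, relaxed molecules of the two sides at ωB97M-V/def2-TZVP//B3LYP-D3(BJ)/def2-SVP in the gas phase lies 7.2 kcal/mol over the calculated value.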